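`CC(C)[CH2:8][N+:6]#[C-:3]>>CC(C)[CH2:8][C:3]#[N:6]`

`N#C[CH2:8][N+:6]#[C-:3]>>N#C[CH2:8][C:3]#[N:6]`

Each of the two reactions drawn here, read from left to right, is a rearrangement of an isocyanide to a nitrile.

Both reactions share one reacting unit: an isocyano group, in which N6 bears the formal positive charge and the terminal atom C3 the formal negative charge, with a triple bond between them, and a methylene carbon, C8, bonded to N6. In each reaction the C8-C3 bond forms and the C8-N6 bond breaks; the triple bond between the carbon and the nitrogen stays, and the formal charges disappear. The one group that is changed is the group on N6: an isobutyl group in the isobutyl member, a cyanomethyl group in the cyanomethyl member. Each is attached through C8, and the part that differs, an isopropyl group or a cyano group, stands directly on C8, an atom that takes part in both changing bonds. The product of the isobutyl member is a nitrile with the isobutyl group on C3; the product of the cyanomethyl member carries two cyano groups on C8.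

The zero of both barriers is the reactant at its lowest located minimum; no structure is optimised anew for either level: the geometries are those of B3LYP-D3(BJ)/def2-SVP; electronic energy and the gas phase apply to every barrier here; gaps of 1.0 kcal/mol or less are left uncalled. For the isobutyl member the barrier at B3LYP-D3(BJ)/def2-SVP is 44.3 kcal/mol, for the cyanomethyl member it is 43.0 kcal/mol: the two lie 1.3 kcal/mol apart, and the cyanomethyl member has the lower barrier. At B3LYP-D3(BJ)/def2-TZVP the barrier is 40.7 kcal/mol for the isobutyl member and 39.5 kcal/mol for the cyanomethyl member: the cyanomethyl member has the lower barrier, by 1.2 kcal/mol. The change from B3LYP-D3(BJ)/def2-SVP to B3LYP-D3(BJ)/def2-TZVP moves the isobutyl member's barrier by -3.6 kcal/mol and the cyanomethyl member's by -3.5 kcal/mol; taken as the cyanomethyl member's barrier less the isobutyl member's, the gap is -1.3 kcal/mol at B3LYP-D3(BJ)/def2-SVP and -1.2 kcal/mol at B3LYP-D3(BJ)/def2-TZVP, a move of 0.1 kcal/mol. Across 134 counted pairs of 132 reactions in this class, by size, the median move is 2.8 kcal/mol for a barrier and 0.1 kcal/mol for a gap, and eight gaps of ten move by 0.2 kcal/mol or less; 17 of the pairs have a gap that is called at B3LYP-D3(BJ)/def2-SVP: at B3LYP-D3(BJ)/def2-TZVP the order is kept in 12 of these, turned round in none and too close to call in 5; the count takes in this pair too. For a further pair of this class, the gap at B3LYP-D3(BJ)/def2-TZVP is usually found within 0.2 kcal/mol of the gap at B3LYP-D3(BJ)/def2-SVP; a barrier by itself moves by 2.8 kcal/mol in the median, at least twice as far as a gap (0.1 kcal/mol); the 0.2 kcal/mol comes from the spread of the gaps' moves and says nothing of the error of either level. This pair's own move of the gap, 0.1 kcal/mol, lies within the 0.2 kcal/mol that covers eight cases of ten; and the order stands: the lower barrier is the cyanomethyl member's at B3LYP-D3(BJ)/def2-SVP and at B3LYP-D3(BJ)/def2-TZVP.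

How often such an estimate holds was counted on some computed cases of the class; for further cases it may hold less often.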